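Notes to self on two six-membered lactones, `COC(=O)c1ccc([C@H:7]2[CH:4]=[CH:3][CH2:8][C:6](=O)[O:9]2)cc1` and `O=[C:6]1[CH2:8][CH:3]=[CH:4][C@H:7](C2CCCC2)[O:9]1`. They differ in one group, and it stands on C7, the ring carbon bonded to O9 and C4: a 4-(methoxycarbonyl)phenyl group in the first, a cyclopentyl group in the second. C7-O9 and C8-C6 break in the step, carbon dioxide leaves with C6 and O9, and C8, C3, C4 and C7 remain as a diene. The varied group sits directly on an atom that loses a bond.

The forecaster reasoned that C7 would pick up partial positive character and a half-formed double bond, so the group on C7 should decide the difference. The forecaster expected the aryl ring to conjugate with both, which would pass part of that stabilisation to the transition state. It thought a cyclopentyl group would give only mild inductive help and no conjugation. The forecaster argued that the para ester would weaken the help from the ring without removing it. The forecaster concluded that the aryl member should have the lower barrier, with the ester trimming the gap.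

What follows is electronic energy at ωB97M-V/def2-TZVP on geometries from B3LYP-D3(BJ)/def2-SVP in the gas phase wherever nothing else is named, with each barrier counted from the reactant at its lowest located minimum. As to the order of the two barriers, the blind forecast that the 4-(methoxycarbonyl)phenyl member would have the lower barrier holds: the barrier in electronic energy above the reactant at its lowest located minimum at ωB97M-V/def2-TZVP//B3LYP-D3(BJ)/def2-SVP in the gas phase for the 4-(methoxycarbonyl)phenyl member, 38.7 kcal/mol, is lower than that for the cyclopentyl member, 42.5 kcal/mol. The blind forecast of 2.5 kcal/mol for the gap by which the 4-(methoxycarbonyl)phenyl member would lie below the other, both barriers taken in electronic energy above the reactant at its lowest located minimum at ωB97M-V/def2-TZVP//B3LYP-D3(BJ)/def2-SVP in the gas phase, came out 1.3 kcal/mol too small, which counts as a hit. In the calculation, the barrier in electronic energy above the reactant at its lowest located minimum at ωB97M-V/def2-TZVP//B3LYP-D3(BJ)/def2-SVP in the gas phase of the 4-(methoxycarbonyl)phenyl member lies 3.8 kcal/mol below that of the cyclopentyl member.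

Now the two saddle points, bond by bond. The group stands on C7. The bond to ask about next is C7-O9, and then C8-C6. The bond orders are of Wiberg's kind, in the IAO basis, at B3LYP-D3(BJ)/def2-SVP. The optimised structures have lengths of 1.72 Å for C8-C6 and 2.22 Å for C7-O9 at the transition state of the 4-(methoxycarbonyl)phenyl member, beside lengths of 1.75 Å for C8-C6 and 2.23 Å for C7-O9 at the transition state of the cyclopentyl member. The two members are about the same in the C7-O9 distance, the mean share of their change in bond order that the two breaking bonds have made and the synchronicity, all at the transition state.

Each member also has its own balance between the two breaking bonds: at the transition state of the 4-(methoxycarbonyl)phenyl member, C7-O9 is further along than C8-C6, and at the transition state of the cyclopentyl member, C7-O9 is further along than C8-C6. As for the place on the path, the transition state is central in both members.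

Then where the step ends, with the diene and carbon dioxide apart: the reaction energy in electronic energy between the separate, relaxed molecules of the two sides at ωB97M-V/def2-TZVP//B3LYP-D3(BJ)/def2-SVP in the gas phase for the cyclopentyl member, 3.7 kcal/mol, is higher than that for the 4-(methoxycarbonyl)phenyl member, -1.9 kcal/mol.

One check on the level used for the geometries: the barrier in electronic energy above the reactant at its lowest located minimum at B3LYP-D3(BJ)/def2-SVP in the gas phase for the 4-(methoxycarbonyl)phenyl member, 31.4 kcal/mol, is lower than that for the cyclopentyl member, 36.9 kcal/mol.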